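A: The forecaster saw the two structures, the bonds that change, the level, the medium and the question. It saw no number of the calculation. The step as drawn is `C/[C:6]([N:4]=[O:9])=[CH:1]/[N:8](C)[CH:2](C)C>>C[C:6](=[N+:4](\[O-:9])[CH:2](C)C)/[CH:1]=[N:8]/C`.

B: What can anyone read off that?

A: In the reactant, C2 is the central carbon of an isopropyl group and is bonded to N8. N8 also carries a methyl group and C1. C1 is double-bonded to C6, and C6 carries a methyl group and the nitroso group made of N4 and O9. In the product, C2 is bonded to N4, which has a formal positive charge, and O9 has a formal negative charge. So C2-N8 breaks and C2-N4 forms. N8-C1 and C6-N4 each rise to a double bond, while C6-C1 and N4-O9 each drop to a single bond.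

B: How did the forecaster picture the passage of C2 from one nitrogen to the other?

A: The forecaster pictured an intramolecular substitution at C2, with N4 attacking and N8 departing.

B: And what should that cost?

A: It expected the step to be costly. The forecaster reasoned that the two methyl groups on C2 would make the bridging position expensive. The forecaster argued that N4 should be a weak nucleophile, mistakenly taking its lone pair to be delocalized toward oxygen, when that pair lies in the plane of the nitroso group, outside the π system. It expected the push-pull conjugation from N8 through the alkene into the nitroso group to be partly lost. The forecaster thought the lone pair on N8 should help expel C2. It guessed a barrier from that balance.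

B: And the shape of the saddle point?

A: The forecaster expected a bridge close to symmetric, with the forming bond to N4 somewhat longer than the breaking bond to N8. The forecaster reasoned that a step close to neutral in energy should place the transition state near the middle of the path.

B: Then to the calculation. How high is the climb?

A: For the energies, barriers are counted from the minimum at the reactant end of the path; unless something else is named they are given in electronic energy, in the gas phase, at ωB97M-V/def2-TZVP//B3LYP-D3(BJ)/def2-SVP. The two ends of the path are related by a reaction energy in electronic energy between the minima at the two ends of the path at ωB97M-V/def2-TZVP//B3LYP-D3(BJ)/def2-SVP in the gas phase that comes to -0.2 kcal/mol. As for the saddle point, the barrier in electronic energy above the minimum at the reactant end of the path in the gas phase, always with the saddle point and the minima on both sides as optimised at B3LYP-D3(BJ)/def2-SVP, comes to 52.9 kcal/mol at B3LYP-D3(BJ)/def2-SVP, 61.6 kcal/mol at M06-2X/def2-TZVP and 59.6 kcal/mol at ωB97M-V/def2-TZVP. The blind forecast of 32.0 kcal/mol for the barrier in electronic energy above the minimum at the reactant end of the path at ωB97M-V/def2-TZVP//B3LYP-D3(BJ)/def2-SVP in the gas phase was 27.6 kcal/mol too low.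

B: Now the breaking bond.

A: The optimised structures have a C2-N8 distance of 1.48 Å at the reactant end of the path and a C2-N8 distance of 2.18 Å at the transition state. The forecast of 2.05 Å for C2-N8 was 0.13 Å too short, which counts as a hit.

B: And the bond that forms?

A: Here the path gives a C2-N4 distance of 1.51 Å at the product end of the path, set against a C2-N4 distance of 2.39 Å at the transition state. The forecast of 2.15 Å for C2-N4 was 0.24 Å too short.

B: What does the bonding look like at the saddle point?

A: On the terms of this analysis, bond orders are Wiberg bond orders in the IAO basis and charges are IAO charges, at B3LYP-D3(BJ)/def2-SVP. The saddle point carries a C2-N4 bond order of 0.26 at the transition state and a C2-N8 bond order of 0.36. Three of the bonds of the shifting framework show an N4-O9 bond order of 1.47, an N8-C1 bond order of 1.66 and a C6-C1 bond order of 1.21.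

B: What about the charges on the two nitrogens?

A: The leaving nitrogen appears as N8 with a charge of -0.10 e at the reactant end of the path and N8 with a charge of -0.23 e at the transition state. The attacking one appears as N4 with a charge of -0.01 e at the reactant end of the path and N4 with a charge of 0.06 e at the transition state.

B: How far has each of the two main bonds come, then?

A: C2-N4 has made 27% of its change in bond order, and C2-N8 has made 62% of its change in bond order. The two forming and breaking bonds have made 44% of their change in bond order on average, with a synchronicity of 0.61 at the transition state.

B: And the course of the path?

A: The path has a single stage, and along the path C2-N8 changes before C2-N4. The blind forecast that the transition state would be central holds: the transition state is central.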